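Start with what has to be made and broken between the labelled atoms: `CC(C)=[C:7]1[O:1][C:6](=O)[C@H:4]1C(=O)C(F)(F)F>>CC(C)=[C:7]=[CH:4]C(=O)C(F)(F)F.O=[C:6]=[O:1]`. As drawn, from left to right, this step is a loss of carbon dioxide from a 4-alkylidene beta-lactone to an allene. Two bonds break, C4-C6 and O1-C7. No pair of atoms becomes newly bonded on the right, and what is new there is a second bond between atoms already joined on the left.

The left side is one molecule, built on a four-membered ring of three carbons and one oxygen. In it, C6 is a carbonyl carbon joined to O1 and C4, and O1 bridges C6 and C7. Outside the ring, C7 carries a double bond to a carbon with two methyl groups. C4 bears one hydrogen and a carbonyl group that ends in a trifluoromethyl group, and it is a stereocentre as drawn.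

The right side is two molecules. One is carbon dioxide, made of C6, O1 and the carbonyl oxygen of C6: C6-O1 rises to a double bond. The other is the allene, in which C4-C7 rises to a double bond. C7 now stands between two double bonds, one to C4 and one to the carbon with the two methyl groups. The stereocentre at C4 is gone on the right, where C4 is one end of the allene.

The level is B3LYP-D3(BJ)/def2-SVP in the gas phase, for geometries and harmonic frequencies too; a reaction energy here is the product side's energy less the reactant side's, taken between the separate, relaxed molecules of the two sides; the class is one in which one molecule becomes two. This step's reaction energy is -5.9 kcal/mol in electronic energy and -8.6 kcal/mol with zero-point energy: a correction of -2.7 kcal/mol. Zero-point energy is what vibrations hold even at absolute zero; one molecule ends as two, so some vibrations have turned into free motion, and the product side holds less zero-point energy. Class aside, over 8,144 computed steps in which one molecule becomes two, none larger than 24 non-hydrogen atoms, around a median of -3.8 kcal/mol, four in five of the corrections lie from -5.0 kcal/mol to -2.4 kcal/mol; for a step whose class is not counted, that gives: electronic reaction energy less 3.8 kcal/mol, margin 1.4 kcal/mol. Set apart as this class, 60 counted steps show a median correction of -3.1 kcal/mol, with -3.3 kcal/mol to -2.9 kcal/mol for four in five; this step's own correction lies over that range. The reaction energy with zero-point energy of a further step of this class is estimated by its electronic reaction energy less 3.1 kcal/mol, the margin being 0.2 kcal/mol, as far as that range reaches from the median; a margin here is on the correction alone, not on the reaction energy's own accuracy. For this step the count of molecules alone leads to -9.7 kcal/mol, the calculation to -8.6 kcal/mol: a gap of 1.1 kcal/mol, inside the count's margin of 1.4 kcal/mol. By the class's rule the estimate is -5.9 kcal/mol less 3.1 kcal/mol, or -9.0 kcal/mol: a gap of 0.4 kcal/mol to the computed -8.6 kcal/mol, outside that rule's margin of 0.2 kcal/mol; on this step the class's rule is the closer of the two.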